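You have two molecules in front of you, and the groups on their reacting atoms can be read straight off the drawing: `C=C[C:6]#[N+:7][O-:5].C1C[C:9](=[O:2])C1>>C=C[C:6]1=[N:7][O:5][C:9]2(CCC2)[O:2]1`. The step drawn here, read from left to right, is a 1,3-dipolar cycloaddition of a nitrile oxide to a carbonyl group. What sits on the nitrile oxide? Its carbon C6 carries a vinyl group and is triply bonded to N7; N7 bears a formal positive charge, and O5, bonded to N7, bears a formal negative charge. And the partner? It is cyclobutanone: the carbonyl carbon C9 stands in a four-membered ring, with a methylene group on each side, and O2 is its double-bonded oxygen. Which bonds change? Two bonds form: C6-O2 links the nitrile carbon to the carbonyl oxygen, and O5-C9 links the oxide oxygen to the carbonyl carbon. C6-N7 drops to a double bond, and O2-C9 drops to a single bond. What is new in the product? You now see a five-membered ring of C6, N7, O5, C9 and O2, with no formal charges. C9 bears two oxygens and is the spiro centre shared with the four-membered ring, and C6 bears O2 beside its vinyl group. The two barriers told here count from the separated molecules; in this class two molecules meet at the saddle point; all at B3LYP-D3(BJ)/def2-SVP in the gas phase, the geometries and harmonic frequencies too. Vibrations keep half a quantum each even at absolute zero: the zero-point energy; its change on the way to the saddle point goes into the barrier. A correction of +1.2 kcal/mol leads from this step's barrier of 9.9 kcal/mol in electronic energy to 11.1 kcal/mol with zero-point energy. Four in five of 69 counted steps of the class show a correction from +0.7 kcal/mol to +1.7 kcal/mol, median +1.0 kcal/mol; this step's correction lies inside that range. On a further step of the class add 1.0 kcal/mol to the electronic barrier and keep a margin of 0.7 kcal/mol: that held in at least four of five counted steps. Here: 9.9 kcal/mol plus 1.0 kcal/mol makes 10.9 kcal/mol, against 11.1 kcal/mol computed: 0.2 kcal/mol apart, inside the margin.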